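What actually happens, bond by bond, when this nitrile sulfide meets this alkyne?

Start with the drawing: `Clc1ccc([C:6]#[N+:5][S-:3])cc1.CC(C)(C)[C:8]#[CH:7]>>CC(C)(C)[c:8]1[s:3][n:5][c:6](-c2ccc(Cl)cc2)[cH:7]1`. Take the molecule on the left atom by atom. C6 carries the chlorophenyl ring and is drawn with a triple bond to N5. N5 bears the formal positive charge, and S3, at the end of the chain, bears the formal negative charge. The three atoms S3, N5 and C6 therefore make a chain with sulfur at one end and the aryl-bearing carbon at the other. Now the alkyne. C8 carries the tert-butyl group, C7 carries a hydrogen, and the two are joined by a triple bond. Across the arrow stands a five-membered ring with sulfur and nitrogen bonded to each other.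

Reading the labels on that side, two bonds form: C6-C7 and S3-C8. So the carbon with the aryl ring ends up bonded to the carbon with the hydrogen, and the sulfur ends up bonded to the carbon with the tert-butyl group. N5 stays between S3 and C6, and C7 stays bonded to C8.

As drawn, from left to right, this step is a 1,3-dipolar cycloaddition of a nitrile sulfide to an alkyne.

We now take what the drawing leaves open along the path, from the reactant end to the product end. We need two conventions for that. What follows is electronic energy at B3LYP-D3(BJ)/def2-SVP in the gas phase wherever nothing else is named, with each barrier counted from the complex of the two partners. Charges are IAO charges and bond orders are Wiberg bond orders in the IAO basis.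

The bonds to watch are C6-C7 and S3-C8. Where does the transition state lie? The transition state lies at 20% of the stretch of the path in which the bonds change. Look there at the atoms C6 and C7, and at S3 and C8: 20% into the stretch of the path in which the bonds change, the electronic energy at B3LYP-D3(BJ)/def2-SVP in the gas phase stands at 14.1 kcal/mol above the complex of the two partners; C6-C7 is 2.25 Å long (bond order 0.25), S3-C8 is 2.93 Å long (0.18).

How far have the bonds come at that point? Judged by how far the bond changes have come, the transition state is early. The path runs in one stage.

How high is the transition state? The calculation gives a barrier in electronic energy above the complex of the two partners at B3LYP-D3(BJ)/def2-SVP in the gas phase that comes to 14.1 kcal/mol. Right beside it stands a barrier in electronic energy above the complex of the two partners at ωB97M-V/def2-TZVP//B3LYP-D3(BJ)/def2-SVP in the gas phase that comes to 17.1 kcal/mol.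

How do C6-C7 and S3-C8 stand toward the close of the stretch? 98% into the stretch of the path in which the bonds change, the electronic energy at B3LYP-D3(BJ)/def2-SVP in the gas phase stands at 60.1 kcal/mol below the complex of the two partners; C6-C7 is 1.47 Å long (bond order 1.18), S3-C8 is 1.90 Å long (1.07).

At 98% of that stretch the path is not yet at its end: the energy there lies 13.6 kcal/mol above the minimum at the product end of the path. The step as a whole has a -73.7 kcal/mol reaction energy in electronic energy between the minima at the two ends of the path at B3LYP-D3(BJ)/def2-SVP in the gas phase.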